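How much of the one new bond is in place at the transition state, and what does it take to get there? The step as drawn is `C[C:9]#[N+:6][C-:8](c1cccnc1)[CH:3]=[CH2:5]>>C[C:9]1=[N:6][C:8](c2cccnc2)=[CH:3][CH2:5]1`. As drawn, from left to right, this step is a 1,5-electrocyclisation of a C-vinyl nitrile ylide.

In the reactant, C9 carries a methyl group and a triple bond to N6, which bears the formal positive charge. C8 bears the formal negative charge and carries the pyridine ring and the vinyl group, whose methylene end is C5. The one bond that must form is C9-C5, and none breaks as drawn. C3-C5 drops to a single bond and C8-C3 rises to a double bond, while C9-N6 goes from triple in the reactant to double in the product. The product holds a five-membered ring.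

How long is the new bond at the saddle point, and how far have the neighbouring bonds moved by then? The calculation locates a saddle point with a single imaginary frequency of 405i cm-1. Its geometry has C9-C5 at 2.42 Å at the transition state, beside C9-C5 at 1.51 Å at the product end of the path. The bond orders are of Wiberg's kind, in the IAO basis and the charges are IAO charges, at B3LYP-D3(BJ)/def2-SVP. The same structure has C9-C5 with a bond order of 0.31 at the transition state. C9-C5 has made 25% of its change in bond order. Along the vinyl side it shows C3-C5 with a bond order of 1.60 and C8-C3 with a bond order of 1.30. Around N6 it shows C9-N6 with a bond order of 1.96 and C8-N6 with a bond order of 1.31. This is an early transition state, and along the path the bonds change in one stage.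

Has charge moved between the two ends of the new bond by this point? On the methyl-bearing carbon the calculation has C9 with a charge of 0.02 e at the reactant end of the path and C9 with a charge of 0.08 e at the transition state. At the methylene end it has C5 with a charge of -0.31 e at the reactant end of the path and C5 with a charge of -0.32 e at the transition state.

How high is this point, and where does the step end? What follows is electronic energy at ωB97M-V/def2-TZVP on geometries from B3LYP-D3(BJ)/def2-SVP in the gas phase wherever nothing else is named, with each barrier counted from the minimum at the reactant end of the path. The climb to the saddle point comes out as a barrier in electronic energy above the minimum at the reactant end of the path at ωB97M-V/def2-TZVP//B3LYP-D3(BJ)/def2-SVP in the gas phase that comes to 8.7 kcal/mol. The step closes with a reaction energy of -52.4 kcal/mol in electronic energy between the minima at the two ends of the path at ωB97M-V/def2-TZVP//B3LYP-D3(BJ)/def2-SVP in the gas phase.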